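Question: what barrier and what saddle point lie between the pair `O=[C:8]=[CH:7]F` and `CC[CH:9]=[O:5]` and the ring of `CC[C@H]1OC(=O)[C@H]1F`?

The forecaster judged the step to be a formal cycloaddition closing a four-membered lactone ring. It thought C8 strongly electrophilic and O5 the nucleophile of the aldehyde. The forecaster reasoned that the fluorine on C7 would pull electron density away and leave C8 still poorer. It expected C8-O5 to lead and C7-C9 to lag. It expected the leading bond to be already well along at the saddle point while the lagging distance should stay long. The forecaster judged from the mean of the two distances that the transition state would be central. For the barrier, the aldehyde oxygen was expected to be only a modest nucleophile. The forecaster reasoned that the closing ring and the missing acid should add to the climb. The forecaster thought the fluorine should lower the barrier somewhat. It assumed the ethyl group on C9 would raise the barrier slightly through mild donation into the carbonyl.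

Now the calculation. Partner A is `O=[C:8]=[CH:7]F`, which bears C7 and C8, and partner B is `CC[CH:9]=[O:5]`, which bears O5 and C9. The ring of the product holds C7, C8, O5 and C9, with the fluorine on C7 and the ethyl group on C9. Two bonds form, C7-C9 and C8-O5, while C7-C8 drops to a single bond and C9-O5 drops to a single bond. The path has a single stage.

What does the geometry at the top of the path look like? The optimised saddle point shows a C7-C9 distance of 2.48 Å at the transition state. Concerning this distance, the forecast of 2.30 Å for C7-C9 came out 0.18 Å too short. The other new bond comes to a C8-O5 distance of 1.59 Å. The forecast of 1.80 Å for C8-O5 came out 0.21 Å too long. The finished ring carries a C7-C9 distance of 1.54 Å at the product end of the path and a C8-O5 distance of 1.37 Å.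

Bond orders are Wiberg bond orders in the IAO basis and charges are IAO charges, at B3LYP-D3(BJ)/def2-SVP. How far have the bonds come by the top? The two new bonds carry a bond order of 0.29 for C7-C9 at the transition state and a bond order of 0.62 for C8-O5. The two drawn double bonds stand at a bond order of 1.33 for C7-C8 and a bond order of 1.37 for C9-O5. C7-C9 has made 30% of its change in bond order, and C8-O5 has made 57% of its change in bond order. The two forming bonds have made 44% of their change in bond order on average, with a synchronicity of 0.69 at the transition state. The blind forecast that the transition state would be central holds: the saddle point is central.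

Which way does the charge run? Partner A has the HOMO of partner A at -6.6 eV at B3LYP-D3(BJ)/def2-SVP and the LUMO of partner A at -2.3 eV at B3LYP-D3(BJ)/def2-SVP. Partner B has the HOMO of partner B at -7.0 eV at B3LYP-D3(BJ)/def2-SVP and the LUMO of partner B at -0.8 eV at B3LYP-D3(BJ)/def2-SVP. The gap from the HOMO of partner B to the LUMO of partner A at B3LYP-D3(BJ)/def2-SVP, 4.7 eV, is smaller than the gap from the HOMO of partner A to the LUMO of partner B at B3LYP-D3(BJ)/def2-SVP, 5.8 eV. At the saddle point, partner B has given up 0.16 e of charge at the transition state, and partner A has taken up 0.16 e of charge at the transition state.

Now the energies. What follows is enthalpy at ωB97X-D/def2-TZVP on geometries from B3LYP-D3(BJ)/def2-SVP in the gas phase wherever nothing else is named, with each barrier counted from the complex of the two partners. What does it cost to bend each partner into its saddle-point shape? The electronic distortion energy of partner B at B3LYP-D3(BJ)/def2-SVP in the gas phase, 7.9 kcal/mol, is smaller than that of partner A, 24.9 kcal/mol. Once bent, the pair has an electronic interaction energy of -18.7 kcal/mol between the two distorted partners at the transition state at B3LYP-D3(BJ)/def2-SVP in the gas phase. The whole step carries a reaction energy of -40.4 kcal/mol in enthalpy between the minima at the two ends of the path at ωB97X-D/def2-TZVP//B3LYP-D3(BJ)/def2-SVP in the gas phase.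

Finally, how high is the climb itself? The barrier in enthalpy above the complex of the two partners in the gas phase, always with the saddle point and the minima on both sides as optimised at B3LYP-D3(BJ)/def2-SVP, comes to 18.1 kcal/mol at B3LYP-D3(BJ)/def2-SVP, 19.0 kcal/mol at B3LYP-D3(BJ)/def2-TZVP, 14.9 kcal/mol at PBE0-D3(BJ)/def2-SVP, 20.3 kcal/mol at ωB97X-D/def2-SVP and 21.0 kcal/mol at ωB97X-D/def2-TZVP. On the height of the climb, the blind forecast of 31.0 kcal/mol for the barrier in enthalpy above the complex of the two partners at ωB97X-D/def2-TZVP//B3LYP-D3(BJ)/def2-SVP in the gas phase came out 10.0 kcal/mol too high.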